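The isopropoxy member: `CC(C)O[CH:3]=[CH2:4].FC(F)(F)[C:2](=[O:6])[O:1][OH:10]>>CC(C)O[C@@H:3]1[CH2:4][O:10]1.FC(F)(F)[C:2]([OH:6])=[O:1]`. The 4-cyanophenyl member: `N#Cc1ccc([CH:3]=[CH2:4])cc1.FC(F)(F)[C:2](=[O:6])[O:1][OH:10]>>N#Cc1ccc([C@H:3]2[CH2:4][O:10]2)cc1.FC(F)(F)[C:2]([OH:6])=[O:1]`.

One class holds both reactions shown: taken from left to right as drawn, either one is an epoxidation of an alkene by a peracid (the Prilezhaev reaction).

One group separates the two reactions: the isopropoxy member carries an isopropoxy group on C3, and the 4-cyanophenyl member carries a 4-cyanophenyl group on that carbon. The left-hand side of each reaction holds two molecules. One is the alkene, with its double bond between C3 and C4. The other is the peracid, in which C2 is double-bonded to O6 and single-bonded to O1, and the chain runs on from O1 to O10 and H10. The right-hand side also holds two molecules: an epoxide, a three-membered ring of C3, C4 and O10, and trifluoroacetic acid, in which the former H10 stands on O6.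

Three bonds are new in both reactions: C4-O10, C3-O10 and H10-O6. Two are gone: O10-H10 and O10-O1. C4-C3 drops to a single bond, O1-C2 rises to a double bond, and C2-O6 drops to a single bond.

C3 is an atom whose bonds change, and the varied group sits directly on it on each side: on an alkene carbon on the left, on a carbon of the epoxide ring on the right. In the isopropoxy member the group's oxygen is the atom bonded to C3, and the two methyl groups stand further off. In the 4-cyanophenyl member a carbon of the benzene ring is bonded to C3, and the cyano group stands further off, at the para position of that ring.

Gas phase and electronic energy are common to the four reaction energies; the four numbers rest on the structures optimised at B3LYP-D3(BJ)/def2-SVP; a reaction energy is, for both members, the difference between the separate, relaxed molecules of the two sides, left-hand side subtracted from right-hand side; a difference of 1.0 kcal/mol or less is too close to call; above that, the lower reaction energy is the more negative or less positive one.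

Taken at B3LYP/def2-SVP, the reaction energy is -52.4 kcal/mol in the isopropoxy member's case and -49.6 kcal/mol in the 4-cyanophenyl member's: the isopropoxy member is lower in reaction energy by 2.8 kcal/mol.

At B3LYP-D3(BJ)/def2-SVP the reaction energy of the isopropoxy member is -51.7 kcal/mol and that of the 4-cyanophenyl member -49.4 kcal/mol, so that the isopropoxy member lies 2.3 kcal/mol lower.

The difference, the 4-cyanophenyl member's reaction energy less the isopropoxy member's, is itself a reaction energy: that of a formal exchange, the 4-cyanophenyl member's reaction run forwards and the isopropoxy member's run backwards.

The step from B3LYP/def2-SVP to B3LYP-D3(BJ)/def2-SVP changes the reaction energy of the isopropoxy member by +0.7 kcal/mol and that of the 4-cyanophenyl member by +0.2 kcal/mol; the difference reads +2.8 kcal/mol at B3LYP/def2-SVP and +2.3 kcal/mol at B3LYP-D3(BJ)/def2-SVP and so changes by 0.5 kcal/mol.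

For 570 pairs from 412 reactions of the class, the median shift of a reaction energy is 0.1 kcal/mol in size, the median change of a difference 0.1 kcal/mol; eight in ten differences change by 0.2 kcal/mol or less; for the 315 pairs that can be ranked at B3LYP/def2-SVP, the ranking at B3LYP-D3(BJ)/def2-SVP is the same in 309, reversed in none and too close to call in 6; this pair was itself counted.

Given a further pair from this class, carry the difference at B3LYP/def2-SVP over unchanged; eight times out of ten the difference at B3LYP-D3(BJ)/def2-SVP lies within 0.2 kcal/mol of that; the lower member stays the lower in 309 of 315 pairs that can be ranked; single reaction energies are shifted no more than differences in this class: 0.1 kcal/mol against 0.1 kcal/mol in the median; what is measured is the change of level, not the error of either level.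

Carried over unchanged, this pair's difference would be off by 0.5 kcal/mol, outside the 0.2 kcal/mol allowed; at B3LYP/def2-SVP as at B3LYP-D3(BJ)/def2-SVP, the lower reaction energy belongs to the isopropoxy member.

How often such an estimate holds was counted on some computed cases of the class; for further cases it may hold less often.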